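The ring of atoms in which the bonds change has five members at the saddle point of this step: `C[N:4]=[N+:7]=[N-:9].C/[CH:2]=[CH:3]\C1OCCO1>>C[N:4]1[N:7]=[N:9][C@@H:3](C2OCCO2)[C@H:2]1C`. Three of those atoms, N4, N7 and N9, are the nitrogens of the azide chain, and N4 carries a methyl group. The other two, C2 and C3, are the carbons of the alkene double bond. C2 carries a methyl group, and C3 carries a ring that holds two oxygen atoms.

The step drawn here, read from left to right, is a 1,3-dipolar cycloaddition of an azide to an alkene.

Which bonds change? Two bonds form, N4-C2 and N9-C3. In the drawn product, N4-N7 drops to a single bond and C2-C3 drops to a single bond. The product is a ring of five atoms, with C2 bonded to N4 and C3 bonded to N9.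

Where do the structures come from? The saddle point and the minima on both sides were optimised at B3LYP-D3(BJ)/def2-SVP. Every other level here is a single-point energy on those structures.

How high is the saddle point at the level of the geometry? Unless something else is named, an energy here is an electronic energy at B3LYP-D3(BJ)/def2-SVP in the gas phase and a barrier is counted from the separated molecules. This step has a barrier of 11.8 kcal/mol at B3LYP-D3(BJ)/def2-SVP in the gas phase, in electronic energy, above the separated molecules.

A barrier is always a barrier at some level. What does the next basis set give on the same structures? The calculation gives a barrier of 17.5 kcal/mol at B3LYP-D3(BJ)/def2-TZVP//B3LYP-D3(BJ)/def2-SVP in the gas phase, in electronic energy, above the separated molecules.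

And a different functional on the original basis set? That combination gives a barrier of 16.0 kcal/mol at ωB97X-D/def2-SVP//B3LYP-D3(BJ)/def2-SVP in the gas phase, in electronic energy, above the separated molecules.

What energy separates the two sides of the drawn reaction? At the level of the geometry, the step has a reaction energy of -32.4 kcal/mol at B3LYP-D3(BJ)/def2-SVP in the gas phase, in electronic energy, between the separate, relaxed molecules of the two sides. With the next basis set comes a reaction energy of -23.7 kcal/mol at B3LYP-D3(BJ)/def2-TZVP//B3LYP-D3(BJ)/def2-SVP in the gas phase, in electronic energy, between the separate, relaxed molecules of the two sides. The different functional then gives a reaction energy of -39.3 kcal/mol at ωB97X-D/def2-SVP//B3LYP-D3(BJ)/def2-SVP in the gas phase, in electronic energy, between the separate, relaxed molecules of the two sides.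

How large is each shift in the barrier, set against the level of the geometry? Take the basis set again: going from B3LYP-D3(BJ)/def2-SVP to B3LYP-D3(BJ)/def2-TZVP//B3LYP-D3(BJ)/def2-SVP, in electronic energy in the gas phase, raises the barrier, counted from the separated molecules, by 5.7 kcal/mol. For the change of functional, going from B3LYP-D3(BJ)/def2-SVP to ωB97X-D/def2-SVP//B3LYP-D3(BJ)/def2-SVP, in electronic energy in the gas phase, raises the barrier, counted from the separated molecules, by 4.2 kcal/mol. Outside that comparison, ωB97M-V/def2-TZVP, which benchmarks usually find more accurate, gives this step a barrier of 19.0 kcal/mol and a reaction energy of -34.1 kcal/mol on the same geometries.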